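Start with what is drawn, and trust nothing else yet: `CC[C:5]#[N+:8][CH-:7][C:1](CC)=[O:3]>>CC[c:5]1[n:8][cH:7][c:1](CC)[o:3]1`. C5 carries an ethyl group and stands in a triple bond to N8, which bears the formal positive charge. C7, the neighbour of N8 on the other side, carries one hydrogen and the formal negative charge. C1 is joined to C7 and carries the second ethyl group and the carbonyl oxygen O3. As drawn, from left to right, this step is a ring closure of a C-acyl nitrile ylide to an oxazole. C5-O3 is the new bond, and it closes the ring through N8, C7 and C1. In the drawing, C7-C1 rises to a double bond, C5-N8 drops to a double bond and C1-O3 drops to a single bond. The product is a ring of five atoms.

What has to be known next? How high is the saddle point on the way to that ring, from which starting point is the height counted, and how much does the figure move with the level of theory or a surrounding continuum? A height needs its terms fixed: what follows is electronic energy at ωB97M-V/def2-TZVP on geometries from B3LYP-D3(BJ)/def2-SVP in the gas phase, with each barrier counted from the reactant at its lowest located minimum, wherever nothing else is named. On that footing, the closure has a barrier that comes to 0.9 kcal/mol in electronic energy above the reactant at its lowest located minimum at ωB97M-V/def2-TZVP//B3LYP-D3(BJ)/def2-SVP in the gas phase.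

Which zero lies behind that figure? A second starting point is the minimum at the reactant end of the path, and from there the closure has a barrier that comes to 0.9 kcal/mol in electronic energy above the minimum at the reactant end of the path at ωB97M-V/def2-TZVP//B3LYP-D3(BJ)/def2-SVP in the gas phase.

Does the height survive a change of level on the same geometries? Side by side, the barrier in electronic energy above the reactant at its lowest located minimum in the gas phase, always with the saddle point and the minima on both sides as optimised at B3LYP-D3(BJ)/def2-SVP, comes to 2.0 kcal/mol at B3LYP-D3(BJ)/def2-SVP, 2.2 kcal/mol at M06-2X/6-311+G(d,p), 1.7 kcal/mol at ωB97X-D/6-311+G(d,p) and 0.9 kcal/mol at ωB97M-V/def2-TZVP. Each shift needs checking against the geometry's own level. Taking one comparison, in electronic energy in the gas phase, the change from B3LYP-D3(BJ)/def2-SVP to M06-2X/6-311+G(d,p)//B3LYP-D3(BJ)/def2-SVP moves the barrier, counted from the reactant at its lowest located minimum, by 0.2 kcal/mol: the two values count as about the same. Taking the other, in electronic energy in the gas phase, the change from B3LYP-D3(BJ)/def2-SVP to ωB97X-D/6-311+G(d,p)//B3LYP-D3(BJ)/def2-SVP moves the barrier, counted from the reactant at its lowest located minimum, by 0.3 kcal/mol: the two values count as about the same.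

What does a surrounding continuum do to the climb? The barrier, counted from the reactant at its lowest located minimum, moves by 0.5 kcal/mol on the way from the gas phase into a conductor-like polarizable continuum model of toluene, at B3LYP-D3(BJ)/def2-SVP, in electronic energy: the two values count as about the same. And with the second model of that medium? The barrier, counted from the reactant at its lowest located minimum, moves by 0.9 kcal/mol on the way from the gas phase into the SMD (solvation model based on density) continuum model of toluene, at B3LYP-D3(BJ)/def2-SVP, in electronic energy: the two values count as about the same. A different medium is the next thing to check. The barrier, counted from the reactant at its lowest located minimum, moves by 0.9 kcal/mol on the way from the gas phase into a conductor-like polarizable continuum model of acetonitrile, at B3LYP-D3(BJ)/def2-SVP, in electronic energy: the two values count as about the same. And its second model? The barrier, counted from the reactant at its lowest located minimum, rises by 1.1 kcal/mol on the way from the gas phase into the SMD (solvation model based on density) continuum model of acetonitrile, at B3LYP-D3(BJ)/def2-SVP, in electronic energy.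

Where does the step lead? The closure shows a reaction energy that comes to -39.5 kcal/mol in electronic energy between the minima at the two ends of the path at B3LYP-D3(BJ)/def2-SVP in the gas phase. The closure has a reaction energy that comes to -47.8 kcal/mol in electronic energy between the minima at the two ends of the path at ωB97M-V/def2-TZVP//B3LYP-D3(BJ)/def2-SVP in the gas phase.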